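Take the bonds that have to be made and broken, as the drawing has them: `COC(OC)[C@@:9](C1CC1)([C:1](=[O:8])[O-:3])[N+:2]([O-])=[O:7]>>COC(OC)[C:9](C1CC1)=[N+:2]([O-])[O-:7].[C:1](=[O:8])=[O:3]`. C1-C9 breaks, and no new bond is drawn between atoms that were apart. As drawn, from left to right, this step is a loss of carbon dioxide from a nitroacetate anion. In `COC(OC)[C@@:9](C1CC1)([C:1](=[O:8])[O-:3])[N+:2]([O-])=[O:7]`, C9 carries four groups: C1 of the carboxylate, N2 of the nitro group, a ring, and a carbon with two methoxy groups. That ring is a cyclopropyl ring of three carbons. The negative charge of the carboxylate is drawn on O3, and N2 carries a plus charge, with one oxygen drawn minus and O7 drawn double.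

On the right stand `COC(OC)[C:9](C1CC1)=[N+:2]([O-])[O-:7]` and `[O:8]=[C:1]=[O:3]`. In the drawing, O3-C1 rises to a double bond, C9-N2 rises to a double bond, and N2-O7 drops to a single bond. C1 leaves with O3 and O8 as carbon dioxide. C9 keeps the ring, the carbon with two methoxy groups, and N2. O7 carries a minus charge on the right, and so does the other oxygen on N2, while N2 keeps its plus. Carbon dioxide carries no charge, and the minus charge of the whole sits on the fragment with C9.

The energies along the path need a common footing. The setting, unless another is named: electronic energy, B3LYP-D3(BJ)/ma-def2-SVP (with p functions on hydrogen), a conductor-like polarizable continuum model of water, with a barrier measured from the minimum at the reactant end of the path; the geometries were optimised in that medium too. The bond orders are of Wiberg's kind, in the IAO basis. The path runs in one stage.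

The bond to watch along the way is C1-C9, the one that breaks. Once 28% of the stretch of the path in which the bonds change lies behind, the electronic energy at B3LYP-D3(BJ)/ma-def2-SVP (with p functions on hydrogen) in a conductor-like polarizable continuum model of water has come to 6.2 kcal/mol above the minimum at the reactant end of the path; C1-C9 measures 1.85 Å (bond order 0.63). Where does C1-C9 reach the midpoint of its change? C1-C9 reaches half of its change at 48% of the stretch of the path in which the bonds change. Where does the transition state lie? The transition state comes at 62% of that stretch. How high is the climb to that point? The calculation finds a barrier that comes to 10.3 kcal/mol in electronic energy above the minimum at the reactant end of the path at B3LYP-D3(BJ)/ma-def2-SVP (with p functions on hydrogen) in a conductor-like polarizable continuum model of water. Beside it stands a barrier that comes to 15.0 kcal/mol in electronic energy above the minimum at the reactant end of the path at ωB97M-V/def2-TZVP//B3LYP-D3(BJ)/ma-def2-SVP (with p functions on hydrogen) in a conductor-like polarizable continuum model of water. How far has the breaking bond C1-C9 come at the transition state? Early or late is judged here by the bond order: the breaking bond has come 68% of its way at the transition state (early under 40%, late over 60%), which makes it late; the place on the way, in per cent of the stretch, is a second measure.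

Then the bond to look at is C1-C9. Once 76% of the stretch of the path in which the bonds change lies behind, the electronic energy at B3LYP-D3(BJ)/ma-def2-SVP (with p functions on hydrogen) in a conductor-like polarizable continuum model of water has come to 9.7 kcal/mol above the minimum at the reactant end of the path; C1-C9 measures 2.36 Å (bond order 0.15). From the point at 76% of that stretch the energy has 6.5 kcal/mol yet to fall to the minimum at the product end of the path. The full step comes out with a 3.2 kcal/mol reaction energy in electronic energy between the minima at the two ends of the path at B3LYP-D3(BJ)/ma-def2-SVP (with p functions on hydrogen) in a conductor-like polarizable continuum model of water.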